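`[F:7][C:5][F:3].CC(C)(c1ccccc1)[C:4]#[CH:6]>>CC(C)(c1ccccc1)[C:4]1=[CH:6][C:5]1([F:7])[F:3]`

`[F:7][C:5][F:3].CC(C)(c1ccc([N+](=O)[O-])cc1)[C:4]#[CH:6]>>CC(C)(c1ccc([N+](=O)[O-])cc1)[C:4]1=[CH:6][C:5]1([F:7])[F:3]`

The two reactions drawn here belong to one class: read from left to right, each is an addition of a singlet carbene to an alkyne (a cyclopropene forms).

What stays the same in both reactions is the carbene partner, difluorocarbene, `[F:7][C:5][F:3]`: one carbon, C5, bonded to two fluorine atoms, F7 and F3, and to nothing else. The reacting end of the alkyne partner is also shared by the phenyl member and the 4-nitrophenyl member. Each alkyne is terminal: C6 carries the hydrogen atom and C4 carries a quaternary carbon. That quaternary carbon bears two methyl groups and an aromatic ring. Two bonds form in each reaction, C5-C6 and C5-C4, and no bond is drawn as breaking. C6-C4, a triple bond in the alkyne, is drawn as a double bond in the product. F7 and F3 stay on C5.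

The one group that is changed stands on the aromatic ring. The phenyl member has hydrogen atoms at all five open ring positions. The 4-nitrophenyl member has a nitro group in place of the hydrogen at the ring position para to the quaternary carbon. This group sits neither on an atom that gains a bond nor next to one: the aromatic ring and the quaternary carbon lie between it and C4.

Each product is a cyclopropene, a three-membered ring with one double bond. In it, C5 is the ring carbon bearing both fluorine atoms, C6 the ring carbon bearing hydrogen, and C4 the ring carbon bearing the quaternary carbon: `CC(C)(C1=CC1(F)F)c1ccccc1` for the phenyl member and `CC(C)(C1=CC1(F)F)c1ccc([N+](=O)[O-])cc1` for the 4-nitrophenyl member.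

No structure is optimised anew for the other kind of energy: geometries and harmonic frequencies are those of B3LYP-D3(BJ)/def2-SVP; the level and the medium stay the same throughout: B3LYP-D3(BJ)/def2-SVP, in the gas phase; gaps of 1.0 kcal/mol or less are left uncalled; a barrier means, for both members, the height above the separated molecules; the free energies are for 298.15 K, each molecule taken as an ideal gas at 1 atm; the free energy, unlike the electronic energy, counts that two separate molecules give up free motion to reach one saddle point.

For the phenyl member the barrier in electronic energy is 5.7 kcal/mol, for the 4-nitrophenyl member it is 4.1 kcal/mol: the two lie 1.6 kcal/mol apart, and the 4-nitrophenyl member has the lower barrier.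

The barriers in free energy are 17.4 kcal/mol for the phenyl member and 16.3 kcal/mol for the 4-nitrophenyl member; the 4-nitrophenyl member's is the lower by 1.1 kcal/mol.

The change from electronic energy to free energy moves the phenyl member's barrier by +11.7 kcal/mol and the 4-nitrophenyl member's by +12.2 kcal/mol; with its sign, as the 4-nitrophenyl member's barrier less the phenyl member's, the gap reads -1.6 kcal/mol and then -1.1 kcal/mol: a move of 0.5 kcal/mol.

Taking the counted pairs of the class together, 79 pairs of 36 reactions, by size, the median move is 11.8 kcal/mol for a barrier and 0.2 kcal/mol for a gap, and eight gaps of ten move by 0.5 kcal/mol or less; of the 33 pairs whose gap is called in electronic energy, the order in free energy is the same in 30, the reverse in none and too close to call in 3; this pair is one of those counted.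

Turning to a further pair of the class, the gap in free energy is estimated as the gap in electronic energy, plus or minus 0.5 kcal/mol in eight cases of ten; a barrier by itself moves by 11.8 kcal/mol in the median, at least twice as far as a gap (0.2 kcal/mol); what is counted is what the change of the kind of energy does to a pair's gap, not the error of the harmonic treatment.

Here the gap moves by 0.5 kcal/mol, which is within the allowance of 0.5 kcal/mol; and the order stands: the lower barrier is the 4-nitrophenyl member's in electronic energy and in free energy.

How often such an estimate holds was counted on some computed cases of the class; for further cases it may hold less often.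

Outside that comparison, on the same geometries, the more reliable ωB97M-V/def2-TZVP gives electronic barriers of 12.2 kcal/mol for the phenyl member and 11.4 kcal/mol for the 4-nitrophenyl member.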